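`CCCC[C@@:2]1([F:8])[N:4]=[N:7]1`

C2-N4 and C2-N7 are the two bonds that have to break in `CCCC[C@@:2]1([F:8])[N:4]=[N:7]1>>CCCC[C:2][F:8].[N:4]#[N:7]`, and the drawing shows no new bond forming. As drawn, from left to right, this step is a loss of dinitrogen from a diazirine to a carbene. The reactant is a three-membered ring of one carbon and two nitrogens, with a butyl chain and a fluorine on the ring carbon. N4-N7 is drawn double in the ring and triple in the molecule that leaves. C2 ends up holding the chain and F8 and nothing else.

When I look at this ring, I want one number from the computational side: how much energy does it take to get over the top? That sounds like a plain question, yet one saddle point can carry several numbers, all of them correct. Where does the count start? How far does the number move when the method changes on the same geometries? What does a solvent do to it?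

Unless something else is named, barriers are counted from the reactant at its lowest located minimum and given in electronic energy, in the gas phase, at ωB97M-V/def2-TZVP//B3LYP-D3(BJ)/def2-SVP. On that footing the step faces a 37.1 kcal/mol barrier above the reactant at its lowest located minimum, in electronic energy at ωB97M-V/def2-TZVP//B3LYP-D3(BJ)/def2-SVP in the gas phase. The reactant end of the path has a minimum of its own, and that is the other place to start counting. From there the calculation finds a 37.1 kcal/mol barrier above the minimum at the reactant end of the path, in electronic energy at ωB97M-V/def2-TZVP//B3LYP-D3(BJ)/def2-SVP in the gas phase.

Next I keep the structures fixed and swap the method, the way I check a yield with a second assay. On the geometries optimised at B3LYP-D3(BJ)/def2-SVP, the saddle point's and those of the minima on both sides, the barrier in electronic energy above the reactant at its lowest located minimum in the gas phase comes to 36.3 kcal/mol at B3LYP-D3(BJ)/def2-SVP, 40.2 kcal/mol at M06-2X/6-311+G(d,p), 42.6 kcal/mol at PBE0-D3(BJ)/def2-SVP and 37.1 kcal/mol at ωB97M-V/def2-TZVP. Those geometries came from one of the four methods, and that one makes the natural yardstick. Against it, in electronic energy in the gas phase, the change from B3LYP-D3(BJ)/def2-SVP to M06-2X/6-311+G(d,p)//B3LYP-D3(BJ)/def2-SVP raises the barrier, counted from the reactant at its lowest located minimum, by 3.9 kcal/mol. For the next method along, in electronic energy in the gas phase, the change from B3LYP-D3(BJ)/def2-SVP to PBE0-D3(BJ)/def2-SVP//B3LYP-D3(BJ)/def2-SVP raises the barrier, counted from the reactant at its lowest located minimum, by 6.3 kcal/mol.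

A reaction has to run in something. The solvent comes last, and the calculation tries two solvents with two continuum models each. For the first solvent, at B3LYP-D3(BJ)/def2-SVP, in electronic energy, a conductor-like polarizable continuum model of acetonitrile in place of the gas phase moves the barrier, counted from the reactant at its lowest located minimum, by 0.5 kcal/mol: the two values count as about the same. Keeping that solvent and changing the model, at B3LYP-D3(BJ)/def2-SVP, in electronic energy, the SMD (solvation model based on density) continuum model of acetonitrile in place of the gas phase raises the barrier, counted from the reactant at its lowest located minimum, by 1.1 kcal/mol. For the other solvent, at B3LYP-D3(BJ)/def2-SVP, in electronic energy, a conductor-like polarizable continuum model of toluene in place of the gas phase moves the barrier, counted from the reactant at its lowest located minimum, by 0.3 kcal/mol: the two values count as about the same. Keeping that one and changing the model again, at B3LYP-D3(BJ)/def2-SVP, in electronic energy, the SMD (solvation model based on density) continuum model of toluene in place of the gas phase moves the barrier, counted from the reactant at its lowest located minimum, by 0.5 kcal/mol: the two values count as about the same.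

That leaves where the step leads, to `CCCC[C]F` and `N#N`. The step shows a reaction energy that comes to 12.2 kcal/mol between the minima at the two ends of the path, in electronic energy at B3LYP-D3(BJ)/def2-SVP in the gas phase. The path carries a reaction energy that comes to 6.5 kcal/mol between the minima at the two ends of the path, in electronic energy at ωB97M-V/def2-TZVP//B3LYP-D3(BJ)/def2-SVP in the gas phase.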